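How high is the barrier when the substrate meets the allyl bromide, and how long are the two changing bonds at the saddle point?

Begin with what the forecaster could see: the structures in `[c:5]1(c(n(cc(-c2ccc(cc2)F)c1)C)=O)[O-:2].C=C[CH2:8][Br:9]>>Fc1ccc(cc1)-c1cn(c(=O)[c:5](c1)[O:2][CH2:8]C=C)C.[Br-:9]`, the bonds that change, the level and the medium. It saw no number of the calculation. The drawing shows a halide displacement at carbon by an aryloxide. The substrate has a six-membered ring with a methylated nitrogen, a ring carbonyl group and a fluorophenyl group. Its oxygen O2 stands on C5, beside the carbonyl carbon, and bears the negative charge. The allyl bromide has Br9 on the methylene carbon C8, next to the vinyl group. In the product O2 is bonded to C8, and bromide stands apart. So O2-C8 forms and C8-Br9 breaks.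

The forecaster reasoned that the charge on O2 would spread into the ring and, mistakenly, toward the carbonyl group (which is cross-conjugated and cannot take up that charge by resonance), and that this spreading would make O2 a moderate nucleophile. It expected this to raise the barrier somewhat. The forecaster thought that the allyl bromide would work the other way. The vinyl group was thought to stabilize the transition state through overlap with C8. Bromide should leave easily as a good leaving group. The forecaster concluded that the barrier would be lower than for a comparable saturated alkyl bromide. The forecaster reasoned that the strong new carbon-oxygen bond would make the step exothermic. It expected real stretching of C8-Br9 at the transition state. The forecaster pictured O2-C8 as well above its final length, in a loose geometry stabilized by the allyl unit.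

Now turn to the calculation. Both energies and geometries stem from OrbMol v2, a neural network potential. Counting starts at the partners' complex, with gas-phase electronic energy, save where noted. The calculation arrives at a barrier of 11.5 kcal/mol. The blind forecast of 12.0 kcal/mol for the barrier came out 0.5 kcal/mol too high. The barrier belongs to a single starting conformer.

Next comes the geometry of the saddle point. GFN2-xTB gave the Wiberg bond orders and the charges. The atoms around C8 show an angle O2-C8-Br9 of 165° at the transition state. Between the partners, the substrate has given up charge at the transition state, and the allyl bromide has taken up charge at the transition state. The reacting atoms show a bond order of 0.27 for O2-C8 at the transition state, a bond order of 0.47 for C8-Br9 and a bond order of 1.37 for C5-O2.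

Take the bond to bromine. The calculation returns C8-Br9 measuring 1.99 Å at the start of the path, and the computed saddle point has C8-Br9 of length 2.48 Å at the saddle point. The guess of 2.35 Å for C8-Br9 lay 0.13 Å too short.

That leaves the new bond to oxygen. The product has O2-C8 measuring 1.44 Å at the path's end, and the saddle point has O2-C8 of length 2.07 Å at the transition state. The guess of 2.03 Å for O2-C8 ended up 0.04 Å too short. The potential imitates ωB97M-V/def2-TZVPD.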